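Notes on this one: `CC(C)/[CH:1]=[S+:3]/[O-:4].c1coc(C[C:5]#[CH:6])n1>>CC(C)[C@H:1]1[S:3][O:4][C:5](Cc2ncco2)=[CH:6]1`. Two bonds have to be made and none has to break outright: C1-C6 forms from the carbon end of the sulfur compound onto the terminal alkyne carbon, and O4-C5 forms from its oxygen end onto the inner alkyne carbon. C1-S3 drops to a single bond, and C6-C5 drops from a triple to a double bond. The sulfur compound is an open three-atom chain: C1 is double-bonded to S3, S3 carries the formal positive charge, and O4, singly bonded to S3, carries the formal negative charge. C1 bears one hydrogen and an isopropyl group. The other molecule is an alkyne: C6 is the terminal carbon with its hydrogen, and C5 carries a methylene group, which links it to the carbon between oxygen and nitrogen of an oxazole ring. What is new in the product is a neutral ring of five atoms, closed through C1, S3, O4, C5 and C6, and C1 is now a stereocentre.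

We have computed 35 reactions of this reaction's class ourselves and counted them into a card (the numbers of one class's reactions, counted together); as drawn, each of them is a 1,3-dipolar cycloaddition of a sulfine (a thiocarbonyl oxide) to an alkyne; without exception they pair a thiocarbonyl S-oxide with a terminal alkyne; the card takes, of each reaction, the path that bonds the substituted carbon of the alkyne to the oxygen end of the dipole. Electronic energies throughout, at ωB97M-V/def2-TZVP//B3LYP-D3(BJ)/def2-SVP in the gas phase; barriers are measured from the separated molecules. From 18.5 kcal/mol to 23.1 kcal/mol run the middle eight tenths of the card's barriers; the median of all is 20.0 kcal/mol. The card's test on itself: each member is left out in turn and given the median of the others; the mean absolute error is 1.4 kcal/mol, and 66% of the estimates lie within two kcal/mol. The estimate for this reaction is 19.9 kcal/mol: the median of the members beside it. This reaction's own calculation finds a barrier of 20.1 kcal/mol. That lies inside the span of the card's middle eight tenths. At 0.2 kcal/mol too low, the estimate's miss is smaller than the card's mean error of 1.4 kcal/mol. At the saddle point, C1-C6 measures 2.11 Å to 2.25 Å in eight of ten of the card's reactions, 2.15 Å by the card's estimate and 2.14 Å in the calculation; O4-C5 measures 2.08 Å to 2.35 Å in eight of ten of the card's reactions, 2.25 Å by the card's estimate and 2.27 Å in the calculation.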